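Bonds to make and break in `CS[C:4](=[S:9])[O:3][c:8]1ccc(-c2ccoc2)cc1>>CS[C:4]([S:9][c:8]1ccc(-c2ccoc2)cc1)=[O:3]`: C8-S9 forms, C8-O3 breaks. So the aryl carbon C8 has to trade its partner O3 for S9, and both of those atoms are bonded to the same carbon, C4. On the left, C4 carries O3 by a single bond, S9 by a double bond, and a methylthio group; on the right, the two heteroatoms have swapped those roles. O3-C4 rises to a double bond. C4-S9 drops to a single bond. The methylthio group stays on C4 through the step, and the aryl ring carries its five-membered oxygen ring opposite C8 on both sides of the arrow.

The step drawn here, read from left to right, is a 1,3 shift of an aryl group from oxygen to sulfur in O-aryl thiono compounds.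

Open questions for me: how high is the saddle point for this shift? How much does that number differ from level to level? And what does each level give for the energy of the product against the reactant? The saddle point and the minima on both sides were optimised at B3LYP-D3(BJ)/def2-SVP in the gas phase; every other level here is a single point on those optimised structures. Unless the sentence names something else, read every energy as electronic energy at B3LYP-D3(BJ)/def2-SVP in the gas phase and every barrier as measured from the reactant at its lowest located minimum.

Barriers first, then. To get from the reactant to the saddle point, the aryl group has to clear a barrier of 40.5 kcal/mol at B3LYP-D3(BJ)/def2-SVP in the gas phase, in electronic energy, above the reactant at its lowest located minimum. Leaving the dispersion term out of the single point, the same climb comes to a barrier of 40.7 kcal/mol at B3LYP/def2-SVP//B3LYP-D3(BJ)/def2-SVP in the gas phase, in electronic energy, above the reactant at its lowest located minimum. For this saddle point, the next single point gives a barrier of 43.9 kcal/mol at M06-2X/6-311+G(d,p)//B3LYP-D3(BJ)/def2-SVP in the gas phase, in electronic energy, above the reactant at its lowest located minimum. The remaining single point has a barrier of 45.6 kcal/mol at M06-2X/6-31G(d)//B3LYP-D3(BJ)/def2-SVP in the gas phase, in electronic energy, above the reactant at its lowest located minimum.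

Now the reaction energies, in the same order of levels. Going from the thiono reactant to the product with the carbonyl at C4, the aryl shift comes with a -13.6 kcal/mol reaction energy at B3LYP-D3(BJ)/def2-SVP in the gas phase, in electronic energy, between the reactant and the product, each at its lowest located minimum. The single point on the same two minima gives a -13.5 kcal/mol reaction energy at B3LYP/def2-SVP//B3LYP-D3(BJ)/def2-SVP in the gas phase, in electronic energy, between the reactant and the product, each at its lowest located minimum. Next comes a -13.8 kcal/mol reaction energy at M06-2X/6-311+G(d,p)//B3LYP-D3(BJ)/def2-SVP in the gas phase, in electronic energy, between the reactant and the product, each at its lowest located minimum. The last entry for the step is a -11.9 kcal/mol reaction energy at M06-2X/6-31G(d)//B3LYP-D3(BJ)/def2-SVP in the gas phase, in electronic energy, between the reactant and the product, each at its lowest located minimum.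

Finally the shifts of the barrier, again in that order, starting with the dispersion term. At B3LYP-D3(BJ)/def2-SVP, in electronic energy, the D3(BJ) dispersion term moves the barrier, counted from the reactant at its lowest located minimum, by 0.2 kcal/mol: the two values count as about the same. Then the two remaining single points, one at a time. In electronic energy in the gas phase, the change from B3LYP-D3(BJ)/def2-SVP to M06-2X/6-311+G(d,p)//B3LYP-D3(BJ)/def2-SVP raises the barrier, counted from the reactant at its lowest located minimum, by 3.4 kcal/mol. In electronic energy in the gas phase, the change from B3LYP-D3(BJ)/def2-SVP to M06-2X/6-31G(d)//B3LYP-D3(BJ)/def2-SVP raises the barrier, counted from the reactant at its lowest located minimum, by 5.1 kcal/mol.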